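In the labelled reaction `C[C:7](=O)[O:3]/[CH:4]=[N:6]/c1cccc(C(F)(F)F)c1>>C[C:7](=O)[N:6](c1cccc(C(F)(F)F)c1)[CH:4]=[O:3]`, the reactant is built around C4, a carbon that bears one hydrogen and stands between O3 and N6. O3 links C4 to C7, the carbonyl carbon of an acetyl group, whose other substituents are a methyl group and the carbonyl oxygen. N6 is joined to C4 by a double bond and carries a benzene ring, and that ring has a trifluoromethyl group at the meta position. As drawn, N6 has a lone pair and C7 is a carbonyl carbon, and these are the two atoms that become joined. On the product side the connections differ. N6 now bears three carbons: C4, C7 and the ring carbon. C4 has become a formyl carbon with O3 as its carbonyl oxygen, and it keeps its hydrogen. The product is a nitrogen carrying an acetyl group, a formyl group and the aryl ring. No atom enters or leaves, so the two structures are isomers. O3 and N6 are both bonded to C4, so the acetyl group passes between two atoms that share one neighbour. Across the arrow, one bond forms and one breaks, while the links from C4 to O3 and to N6 exchange their double and single character. How high is the saddle point of this shift? Energies are electronic, at B3LYP-D3(BJ)/def2-SVP; the barrier is counted from the minimum at the reactant end of the path; each number in a solvent rests on single points at the gas-phase geometries and is set against the gas phase; 0.5 kcal/mol or less counts as about the same. The calculation finds a barrier of 18.6 kcal/mol in the gas phase. The aryl ring stays on N6 and the methyl group stays on C7 through the step. With the conductor-like model, acetonitrile lowers the barrier by 0.5 kcal/mol; toluene lowers it by 0.3 kcal/mol: both count as about the same as in the gas phase. With SMD, acetonitrile lowers the barrier by 1.0 kcal/mol; toluene lowers it by 1.0 kcal/mol. Between the conductor-like model and SMD the barrier differs most for toluene: by 0.7 kcal/mol, SMD's being the lower. The hydrogen on C4 is carried through the step as well. By charge is meant the IAO charge. The labelled atoms are O3, the oxygen linking C4 to the acetyl group; C4, the carbon bearing the hydrogen; N6, the nitrogen bearing the aryl ring; and C7, the acetyl carbonyl carbon: N6-C7 forms, O3-C7 breaks, C4-O3 rises to a double bond and C4-N6 drops to a single bond. Signs aside, the labelled atoms bear 0.11 e more charge at the transition state than at the reactant end of the path. Take 100 steps computed alike whose labelled atoms bear over 0.10 e more charge, signs aside, at the transition state: acetonitrile in the conductor-like model lowers the barrier in 62 of them, leaves it about the same in 21 and raises it in 17; this step is among the 21 with about the same barrier; in SMD acetonitrile lowers this step's barrier.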